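`Clc1cccc(C(c2cccc(Cl)c2)[S@H+:1][SiH2-:5])c1>>Clc1cccc(C(c2cccc(Cl)c2)[S:1][SiH3:5])c1`

`Clc1ccccc1C(c1ccccc1Cl)[S@H+:1][SiH2-:5]>>Clc1ccccc1C(c1ccccc1Cl)[S:1][SiH3:5]`

Each of the two reactions drawn here, read from left to right, is a shift of a hydrogen from sulfur to silicon in the Lewis adduct of a silylene with a single thiol molecule, the second half of the insertion into the S-H bond, computed in the gas phase.

The 3-chlorophenyl member and the 2-chlorophenyl member share the same reacting core: a sulfur, S1, bonded to H1, to the silicon Si5 and to one carbon. As drawn, S1 carries a formal plus charge. Si5 has two hydrogens of its own and carries a formal minus charge. The carbon on S1 holds one hydrogen and two chlorine-bearing benzene rings, and none of its bonds is made or broken here. In both members, S1-H1 breaks and Si5-H1 forms, which moves H1 from the sulfur to the silicon beside it.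

The one thing changed from member to member is the position of the chlorine, and it changes in the same way on both rings of the molecule. In the 2-chlorophenyl member, each chlorine stands on the ring atom directly beside the one bonded to the carbon on S1. In the 3-chlorophenyl member, each chlorine stands one ring atom along. That carbon is the neighbour of S1, the rings lie beyond it, and the chlorines lie out on the rings, away from the reacting atoms and their neighbours. Each product is neutral, with S1 bonded to the carbon and to Si5, and with Si5 bearing three hydrogens, the former H1 among them.

No lower barrier is named where the two lie within 1.0 kcal/mol; the zero of both barriers is the reactant at its lowest located minimum; each structure is the one optimised in the gas phase, with the solvent model added by a single-point calculation; the numbers compared are electronic energies at B3LYP-D3(BJ)/def2-SVP.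

For the 3-chlorophenyl member the barrier in the gas phase is 15.4 kcal/mol, for the 2-chlorophenyl member it is 14.5 kcal/mol, a gap of 0.9 kcal/mol: too close to call.

In a conductor-like polarizable continuum model of acetonitrile, the 3-chlorophenyl member has a barrier of 19.6 kcal/mol and the 2-chlorophenyl member one of 18.5 kcal/mol: the two lie 1.1 kcal/mol apart, and the 2-chlorophenyl member has the lower barrier.

With the change of medium the 3-chlorophenyl member's barrier moves by +4.2 kcal/mol and the 2-chlorophenyl member's by +4.0 kcal/mol; the 2-chlorophenyl member's barrier less the 3-chlorophenyl member's makes a gap of -0.9 kcal/mol before the change and of -1.1 kcal/mol after, a move of 0.2 kcal/mol.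

Over 123 counted pairs, made of 117 reactions of this class, barriers move by 4.0 kcal/mol in the median, gaps by 0.5 kcal/mol, each taken without its sign; in eight of ten pairs the gap moves by 0.9 kcal/mol at most; of the 50 pairs with a called gap in the gas phase the order is the same in the conductor-like model of acetonitrile for 31, the other way round for none and too close to call for 19; this pair is among those counted.

For a further pair of this class, the gap in the conductor-like model of acetonitrile is usually found within 0.9 kcal/mol of the gap in the gas phase; the barriers themselves move at least twice as far: 4.0 kcal/mol in the median against 0.5 kcal/mol; how true the continuum model is lies outside these numbers.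

With 0.2 kcal/mol, the move of this pair's gap lies within the allowance of 0.9 kcal/mol; too close to call in the gas phase, the pair's order is called in the conductor-like model of acetonitrile: the 2-chlorophenyl member has the lower barrier.

How often such an estimate holds was counted on some computed cases of the class; for further cases it may hold less often.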